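How far does the barrier of this step shift if I keep the structures and change only the level of theory?

Start with what is drawn: `C[CH:7](C)[CH3:8].[H]/[N:4]=[CH:5]/N>>C[C:7](C)=[CH2:8].N[CH2:5][NH2:4]`. In the first molecule on the left, C7 carries two methyl groups, the hydrogen H7 and the carbon C8, and C8 carries H8 among its three hydrogens. In the second molecule, C5 and N4 share a double bond; C5 also bears an amino group and one hydrogen, and N4 bears one hydrogen.

Now compare the two sides. H7 has left C7 and sits on C5, and H8 has left C8 and sits on N4. So two bonds form, H7-C5 and H8-N4, and two break, C7-H7 and C8-H8. C7-C8 rises to a double bond, and C5-N4 drops to a single bond. At the saddle point the reacting atoms form a ring of six atoms: C7, H7, C5, N4, H8 and C8.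

The saddle point and the minima on both sides were optimised at B3LYP-D3(BJ)/def2-SVP, and each other level is a single point on those structures. The level is B3LYP-D3(BJ)/def2-SVP in the gas phase and the energies are given in electronic energy, unless something else is named; a barrier is counted from the separated molecules.

That leaves three open questions. What does the dispersion term do to the barrier? Which way does the barrier shift at each of the other levels, and by how much? And how high is the barrier at each level?

Take the dispersion term to begin with: at B3LYP-D3(BJ)/def2-SVP, in electronic energy, the D3(BJ) dispersion term lowers the barrier, counted from the separated molecules, by 5.9 kcal/mol. For the next level, set against B3LYP-D3(BJ)/def2-SVP, M06-2X/def2-TZVP//B3LYP-D3(BJ)/def2-SVP raises the barrier, counted from the separated molecules, by 7.4 kcal/mol, both in electronic energy in the gas phase. For the level after that one, set against B3LYP-D3(BJ)/def2-SVP, ωB97M-V/def2-TZVP//B3LYP-D3(BJ)/def2-SVP raises the barrier, counted from the separated molecules, by 8.9 kcal/mol, both in electronic energy in the gas phase.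

Now for the barriers themselves, in the same order of levels. In the calculation, with the saddle point and the minima on both sides kept as optimised at B3LYP-D3(BJ)/def2-SVP, the barrier in electronic energy above the separated molecules in the gas phase comes to 50.3 kcal/mol at B3LYP-D3(BJ)/def2-SVP, 56.1 kcal/mol at B3LYP/def2-SVP, 57.7 kcal/mol at M06-2X/def2-TZVP and 59.1 kcal/mol at ωB97M-V/def2-TZVP.

One more question remains, this time about the two ends of the step: what energy separates the molecules on the left from those on the right? The calculation gives an 18.3 kcal/mol reaction energy in electronic energy between the separate, relaxed molecules of the two sides at B3LYP-D3(BJ)/def2-SVP in the gas phase. Next comes an 18.1 kcal/mol reaction energy in electronic energy between the separate, relaxed molecules of the two sides at B3LYP/def2-SVP//B3LYP-D3(BJ)/def2-SVP in the gas phase. Then there is a 15.9 kcal/mol reaction energy in electronic energy between the separate, relaxed molecules of the two sides at M06-2X/def2-TZVP//B3LYP-D3(BJ)/def2-SVP in the gas phase. The remaining level has a 16.5 kcal/mol reaction energy in electronic energy between the separate, relaxed molecules of the two sides at ωB97M-V/def2-TZVP//B3LYP-D3(BJ)/def2-SVP in the gas phase.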